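`CC(C)(C)O[C:9](=[CH2:7])[CH-:1][N+:5](C)=[CH2:4]>>CC(C)(C)O[C:9]1=[CH:1][N:5](C)[CH2:4][CH2:7]1`

`C[N+:5]([CH-:1][C:9](Oc1ccccc1)=[CH2:7])=[CH2:4]>>C[N:5]1[CH:1]=[C:9](Oc2ccccc2)[CH2:7][CH2:4]1`

Each of the two reactions drawn here, read from left to right, is a 1,5-electrocyclisation of a C-vinyl azomethine ylide.

The tert-butoxy member and the phenoxy member share one reacting skeleton. In each, N5 carries a methyl group and a formal positive charge, and it stands between two carbons: C4, a methylene end joined to N5 by a double bond, and C1, which has one hydrogen and a formal negative charge. C1 is bonded to C9, and C9 is joined by a double bond to C7, the second methylene end. The open chain runs C4, N5, C1, C9, C7. In both reactions one new bond forms, C4-C7, and no bond breaks. In the same step N5-C4 drops to a single bond, C9-C7 drops to a single bond, and C1-C9 rises to a double bond. The one group that is changed stands on C9, bound through its oxygen: a tert-butoxy group in the tert-butoxy member, a phenoxy group in the phenoxy member. C9 is not an end of the new bond; it lies next to C7, which is. Each product is a neutral dihydropyrrole, a five-membered ring of four carbons and one nitrogen, with a methyl group on the nitrogen and the changed group on a carbon of the ring double bond.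

Both kinds of energy rest on the geometries computed at B3LYP-D3(BJ)/def2-SVP, and the harmonic frequencies are computed there too; which barrier is the lower is said only for gaps over 1.0 kcal/mol; the numbers compared are barriers at B3LYP-D3(BJ)/def2-SVP in the gas phase; for either member a barrier is the height above the reactant at its lowest located minimum; the zero-point-corrected energy is the electronic energy plus the zero-point energy of the harmonic vibrations.

The barriers in electronic energy are 10.1 kcal/mol for the tert-butoxy member and 11.9 kcal/mol for the phenoxy member: the tert-butoxy member has the lower barrier, by 1.8 kcal/mol.

In the zero-point-corrected energy the calculation gives 9.8 kcal/mol for the tert-butoxy member and 11.7 kcal/mol for the phenoxy member; the tert-butoxy member's is the lower by 1.9 kcal/mol.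

The barriers move by -0.3 kcal/mol for the tert-butoxy member and by -0.2 kcal/mol for the phenoxy member between electronic energy and the zero-point-corrected energy; with its sign, as the phenoxy member's barrier less the tert-butoxy member's, the gap reads +1.8 kcal/mol and then +1.9 kcal/mol: a move of 0.1 kcal/mol.

Among 141 counted pairs that 99 reactions of the class form, barriers move by 0.2 kcal/mol in the median, gaps by 0.1 kcal/mol, each taken without its sign; in eight of ten pairs the gap moves by 0.3 kcal/mol at most; the order that is called in electronic energy, in 72 pairs, stands in the zero-point-corrected energy in 71, is turned round in none and is too close to call in 1; this pair is among those counted.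

With a further pair of the class in view, the gap in electronic energy carries over to the zero-point-corrected energy as it is, within 0.3 kcal/mol in eight cases of ten; the barriers themselves move at least twice as far: 0.2 kcal/mol in the median against 0.1 kcal/mol; these numbers are on the change of the kind of energy alone, not on how true the harmonic treatment is.

With 0.1 kcal/mol, the move of this pair's gap lies within the allowance of 0.3 kcal/mol; the pair's order holds: the tert-butoxy member has the lower barrier in electronic energy and in the zero-point-corrected energy.

How often such an estimate holds was counted on some computed cases of the class; for further cases it may hold less often.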